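In `CCC/[C:7](C)=[S+:4]/[O-:5]`, C7 carries a propyl group and a methyl group, and S4 bears O5. In `C[C:8]#[C:6]CC#N`, C8 carries a methyl group and C6 carries a cyanomethyl group, with the cyano group one carbon away from C6. The product is `CCC[C@@:7]1(C)[S:4][O:5][C:8](C)=[C:6]1CC#N`, which holds a ring of five atoms.

As drawn, from left to right, this step is a 1,3-dipolar cycloaddition of a sulfine (a thiocarbonyl oxide) to an alkyne.

Reading the drawing, C7-C6 and O5-C8 are the new bonds. C7-S4 drops to a single bond, and C6-C8 drops to a double bond.

From the structures one would expect the groups on the reacting carbons to work against a low barrier. The forecaster reasoned that the quaternary centre forming at C7 would push the barrier up. It judged the alkyne to be internal and unactivated. It argued that the cyano group would do little from its remote position. The forecaster reasoned that the weak carbon-sulfur pi bond would make the sulfine a reactive partner and keep the climb within limits.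

For the overall balance, the forecaster reasoned that two new sigma bonds would outweigh the carbon-sulfur and alkyne pi bonds given up. It thought the step should be clearly downhill. It expected the weak ring sulfur-oxygen bond and the quaternary centre at C7 to temper that gain.

Now the drawing gives way to numbers. Energies are given in electronic energy at ωB97M-V/def2-TZVP//B3LYP-D3(BJ)/def2-SVP in the gas phase, unless something else is named, and a barrier is counted from the separated molecules.

The calculation arrives at a barrier in electronic energy above the separated molecules at ωB97M-V/def2-TZVP//B3LYP-D3(BJ)/def2-SVP in the gas phase that comes to 24.3 kcal/mol. The blind forecast of 27.0 kcal/mol for the barrier in electronic energy above the separated molecules at ωB97M-V/def2-TZVP//B3LYP-D3(BJ)/def2-SVP in the gas phase was 2.7 kcal/mol too high.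

The same saddle point can be quoted in other kinds of energy. With zero-point energy included, it stands at a barrier in electronic energy with zero-point energy above the separated molecules at ωB97M-V/def2-TZVP//B3LYP-D3(BJ)/def2-SVP in the gas phase that comes to 25.6 kcal/mol. Enthalpy comes next, with a barrier in enthalpy above the separated molecules at ωB97M-V/def2-TZVP//B3LYP-D3(BJ)/def2-SVP in the gas phase that comes to 24.9 kcal/mol. Free energy in its harmonic form brings a barrier in free energy (harmonic, 1 atm) above the separated molecules at ωB97M-V/def2-TZVP//B3LYP-D3(BJ)/def2-SVP in the gas phase that comes to 39.5 kcal/mol. Treating the low modes after Grimme yields a barrier in free energy (low modes after Grimme, 1 atm) above the separated molecules at ωB97M-V/def2-TZVP//B3LYP-D3(BJ)/def2-SVP in the gas phase that comes to 39.9 kcal/mol.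

The standard state of a free energy for dissolved molecules is the reference concentration at which each molecule is counted, a mole per litre. On that molar standard state, the harmonic form comes to a barrier in free energy (harmonic, 1 M) above the separated molecules at ωB97M-V/def2-TZVP//B3LYP-D3(BJ)/def2-SVP in the gas phase that comes to 37.6 kcal/mol. With the low modes after Grimme, the calculation reaches a barrier in free energy (low modes after Grimme, 1 M) above the separated molecules at ωB97M-V/def2-TZVP//B3LYP-D3(BJ)/def2-SVP in the gas phase that comes to 38.0 kcal/mol.

That leaves where the step leads. The path ends with a reaction energy of -41.7 kcal/mol in electronic energy between the minima at the two ends of the path at ωB97M-V/def2-TZVP//B3LYP-D3(BJ)/def2-SVP in the gas phase. The same path shows a reaction energy of -48.8 kcal/mol in electronic energy between the minima at the two ends of the path at B3LYP-D3(BJ)/def2-SVP in the gas phase. The two sides show a reaction energy of -50.6 kcal/mol in electronic energy between the separate, relaxed molecules of the two sides at ωB97M-V/def2-TZVP//B3LYP-D3(BJ)/def2-SVP in the gas phase. For the energy of the whole step, the blind forecast of -32.0 kcal/mol for the reaction energy in electronic energy between the separate, relaxed molecules of the two sides at ωB97M-V/def2-TZVP//B3LYP-D3(BJ)/def2-SVP in the gas phase was 18.6 kcal/mol too high.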